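What sits on the reacting atoms? In `CC(=O)[CH:3]=[N+:7]=[N-:9]` an acetyl group stands on C3, which carries the diazo unit N7 and N9. In `CN(C)[CH:1]=[CH2:6]` a dimethylamino group stands on C1, and C6 is an unsubstituted methylene end.

Which bonds must change to reach `CC(=O)[C@H:3]1[N:7]=[N:9][C@H:1](N(C)C)[CH2:6]1`? C3-C6 forms and N9-C1 forms. The drawn product is a five-membered ring.

What would one expect for the height of the climb? The forecaster reasoned that the amino group pushes electron density toward the methylene end. It reasoned that the acetyl group draws density out of the diazo unit. Such a polarised pairing should ease the approach. The forecaster thought that the acetyl conjugation steadies the starting diazo ketone, and it thought that the s-trans arrangement would cost something. The forecaster argued that the enamine would have to give up its planarity.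

What would one expect for the energy of the reaction? The forecaster reasoned that two pi bonds are exchanged for two sigma bonds, which should release energy. It expected the lost conjugation on both partners to take some of that back.

How are the energies counted? Throughout, barriers are counted from the separated molecules; unless something else is named they are given in electronic energy, in the gas phase, at ωB97M-V/def2-TZVP//B3LYP-D3(BJ)/def2-SVP.

How high is the saddle point, whose reacting atoms form a ring of five? The calculation finds a barrier in electronic energy above the separated molecules at ωB97M-V/def2-TZVP//B3LYP-D3(BJ)/def2-SVP in the gas phase that comes to 22.4 kcal/mol. The blind forecast of 19.0 kcal/mol for the barrier in electronic energy above the separated molecules at ωB97M-V/def2-TZVP//B3LYP-D3(BJ)/def2-SVP in the gas phase lies 3.4 kcal/mol under the calculated value.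

Where does the product lie? The computed answer is a reaction energy of -29.5 kcal/mol in electronic energy between the separate, relaxed molecules of the two sides at ωB97M-V/def2-TZVP//B3LYP-D3(BJ)/def2-SVP in the gas phase. For this quantity, the blind forecast of -30.0 kcal/mol for the reaction energy in electronic energy between the separate, relaxed molecules of the two sides at ωB97M-V/def2-TZVP//B3LYP-D3(BJ)/def2-SVP in the gas phase lies 0.5 kcal/mol under the calculated value and counts as a hit.

What do other levels give on the same geometries? Side by side, the barrier in electronic energy above the separated molecules in the gas phase, always with the saddle point and the minima on both sides as optimised at B3LYP-D3(BJ)/def2-SVP, comes to 17.8 kcal/mol at B3LYP-D3(BJ)/def2-SVP, 23.3 kcal/mol at B3LYP/6-31G(d), 15.6 kcal/mol at B3LYP-D3(BJ)/6-31G(d), 19.7 kcal/mol at PBE0-D3(BJ)/def2-TZVP and 22.4 kcal/mol at ωB97M-V/def2-TZVP.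

How does each stand against the level of the geometry? Set against B3LYP-D3(BJ)/def2-SVP, B3LYP/6-31G(d)//B3LYP-D3(BJ)/def2-SVP raises the barrier, counted from the separated molecules, by 5.4 kcal/mol, both in electronic energy in the gas phase. With the same small basis and the correction added, set against B3LYP-D3(BJ)/def2-SVP, B3LYP-D3(BJ)/6-31G(d)//B3LYP-D3(BJ)/def2-SVP lowers the barrier, counted from the separated molecules, by 2.3 kcal/mol, both in electronic energy in the gas phase. Set against B3LYP-D3(BJ)/def2-SVP, PBE0-D3(BJ)/def2-TZVP//B3LYP-D3(BJ)/def2-SVP raises the barrier, counted from the separated molecules, by 1.9 kcal/mol, both in electronic energy in the gas phase.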